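`C/[C:2](=[N:7]/O)[C:9](=O)[C:3](C)(C)[NH2:8]`

Bonds to make and break, by their labels: look for N7-H8, N8-H8 and C3-C9 in `C/[C:2](=[N:7]/O)[C:9](=O)[C:3](C)(C)[NH2:8]>>C[C:3](C)=[NH:8].C[C:2]([NH:7]O)=[C:9]=O`. In this step a hydrogen-nitrogen bond forms, a carbon-carbon bond breaks, a hydrogen-nitrogen bond breaks, a carbon-carbon single bond becomes a double bond, a carbon-nitrogen single bond becomes a double bond and a carbon-nitrogen double bond becomes a single bond; the steps of its class, steps that start from one molecule, taken from a public data set and computed anew, all share this pattern of bonds between the same elements. Membership goes by the changing bonds and by which of them share an atom, not by what else the molecule bears; the largest member has 10 non-hydrogen atoms.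

What are you looking at on the left? You have one molecule, `C/[C:2](=[N:7]/O)[C:9](=O)[C:3](C)(C)[NH2:8]`, and its reacting atoms make up a chain that runs N7, C2, C9, C3, N8. Start at the amine end. N8 is an amino nitrogen that carries H8 and one other hydrogen, and its remaining bond goes to C3. What else does C3 bear? It bears two methyl groups and C9. C9 is a ketone carbon, with its oxygen doubly bonded and C3 and C2 on either side. C2 carries a methyl group and a double bond to N7, and N7 carries a hydroxyl group, which gives you an oxime at this end of the chain.

Where does H8 go? It travels from one end of the chain to the other: N8-H8 breaks and N7-H8 forms. And what happens to the chain itself? C3-C9 breaks, and one molecule becomes two. C3-N8 rises to a double bond, and that end leaves as `C[C:3](C)=[NH:8]`, the imine of acetone, with one hydrogen on N8. C9-C2 rises to a double bond and C2-N7 drops to a single bond, which gives you the ketene `C[C:2](=[C:9]=O)[NH:7]O`, with H8 and the hydroxyl group on N7. At the saddle point, H8, N8, C3, C9, C2 and N7 form a ring of six atoms.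

Gas phase, electronic energies, barriers from the minimum at the reactant end of the path; the geometries come from B3LYP-D3(BJ)/def2-SVP. Between B3LYP/def2-SVP and B3LYP-D3(BJ)/def2-SVP this step's barrier moves by -1.0 kcal/mol: from 51.4 kcal/mol to 50.4 kcal/mol. The 46 steps of its class computed alike show -0.7 kcal/mol in the median for that change, eight of ten between -1.4 kcal/mol and -0.2 kcal/mol: this step lies inside that span. For a next step of this class computed alike, add the class's median to its barrier at B3LYP/def2-SVP and allow 0.7 kcal/mol either way for the barrier at B3LYP-D3(BJ)/def2-SVP: of the steps counted, eight of ten or more bear that out. On this step itself the barrier at B3LYP/def2-SVP lies 1.0 kcal/mol from the one at B3LYP-D3(BJ)/def2-SVP; the median added brings it to 50.7 kcal/mol, 0.3 kcal/mol away: within the allowance. This step is one of the 46 steps counted. B3LYP-D3(BJ)/def2-SVP puts this step's barrier too low: on the same geometries ωB97M-V/def2-TZVP gives 60.0 kcal/mol.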